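What becomes of the atoms of this ester when it comes apart into two molecules, and how high is the barrier on the way?

The ring of atoms in which the bonds change at the saddle point is the place to begin, and the reaction as drawn gives its members: `COC(=O)[C@@H:5]([CH3:8])[O:2][C:6](SC)=[S:3]>>COC(=O)[CH:5]=[CH2:8].CS[C:6](=[O:2])[SH:3]`. As drawn, from left to right, this step is a Chugaev elimination.

Let us read it slowly. Going round that ring at the saddle point, you meet six atoms: C8, C5, O2, C6, S3 and H8, with H8 closing the ring between S3 and C8.

Now look at the reactant, `COC(=O)[C@@H:5]([CH3:8])[O:2][C:6](=[S:3])SC`. C5 carries four different groups: one hydrogen, the methyl ester group, the methyl carbon C8 and the oxygen O2. As drawn, C5 is a stereocentre with a defined configuration. C8 is a plain methyl carbon, and H8 is one of its three hydrogens. O2 links C5 to C6. Besides O2, C6 carries the doubly bonded sulfur S3 and another sulfur, which bears a methyl group. Nothing changes at that methylated sulfur or at the ester group.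

Six bonds change in this step. H8-S3 forms, and it is the one new bond between atoms that were unconnected. H8-C8 breaks, and C5-O2 breaks, which is what separates the two molecules. The other three bonds change their order: C8-C5 rises to a double bond, O2-C6 rises to a double bond, and C6-S3 drops to a single bond.

One product is methyl acrylate, `[CH2:8]=[CH:5]C(=O)OC`, where C5 bears its hydrogen and the ester group, and C8 is a methylene end. The other is `CS[C:6](=[O:2])[SH:3]`, where C6 bears a carbonyl oxygen, O2, and S3 is a thiol sulfur bearing the former H8.

Counted from the reactant at its lowest located minimum; in this class one molecule passes through the saddle point; all at B3LYP-D3(BJ)/def2-SVP in the gas phase, the geometries and harmonic frequencies too. Vibrations keep half a quantum each even at absolute zero: the zero-point energy; its change on the way to the saddle point goes into the barrier. This reaction's barrier: 37.9 kcal/mol in electronic energy, 34.0 kcal/mol with zero-point energy; the correction is -3.9 kcal/mol. Four in five of 109 counted reactions of the class show a correction from -5.2 kcal/mol to -3.6 kcal/mol, median -4.5 kcal/mol. Among these reactions a correction of -4.5 kcal/mol brought the electronic barrier to the one with zero-point energy, within a margin of 0.9 kcal/mol, in at least four cases in five. What the median correction gives here, 33.4 kcal/mol, misses the computed 34.0 kcal/mol by 0.6 kcal/mol: inside the margin. On the same geometries the more reliable ωB97M-V/def2-TZVP gives this step an electronic barrier of 45.6 kcal/mol.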